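In the reaction `CC[N+:4](=[CH2:3])[O-:9].FC[C:5]#[CH:6]>>CC[N:4]1[CH2:3][CH:6]=[C:5](CF)[O:9]1`, an ethyl group sits on N4, C3 is a bare methylene end and O9 carries the formal negative charge. On the other partner, C5 bears the fluoromethyl group and C6 carries a single hydrogen.

The step drawn here, read from left to right, is a 1,3-dipolar cycloaddition of a nitrone to an alkyne.

Which bonds change? As drawn, C3-C6 and O9-C5 are the two bonds that form, C3-N4 drops to a single bond, and C5-C6 drops from a triple to a double bond. The ring on the right of the drawing has five atoms: C3, N4, O9, C5 and C6.

What should the energies be? The forecaster reasoned that the ethyl group on N4 should lift the occupied orbital of the dipole slightly. The forecaster judged that the bare C3 end would keep the transition state compact. The forecaster assumed that the fluoromethyl group would lower the empty orbital of the alkyne a little. It reasoned that a triple bond should be harder to bend toward the transition state. The forecaster concluded that the barrier should sit a little below that of a purely alkyl alkyne. The forecaster argued that two new sigma bonds in place of two pi bonds should release energy. It reasoned that the new ring should keep a carbon-carbon double bond at little cost.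

How high is the barrier? The level is ωB97M-V/def2-TZVP//B3LYP-D3(BJ)/def2-SVP in the gas phase, the energies are given in electronic energy and a barrier is counted from the separated molecules, unless something else is named. The calculation arrives at a 10.0 kcal/mol barrier at ωB97M-V/def2-TZVP//B3LYP-D3(BJ)/def2-SVP in the gas phase, in electronic energy, above the separated molecules. The blind forecast of 14.0 kcal/mol for the barrier in electronic energy above the separated molecules at ωB97M-V/def2-TZVP//B3LYP-D3(BJ)/def2-SVP in the gas phase was 4.0 kcal/mol too high.

Does the kind of energy move this number? The next kind stands at an 11.2 kcal/mol barrier at ωB97M-V/def2-TZVP//B3LYP-D3(BJ)/def2-SVP in the gas phase, in electronic energy with zero-point energy, above the separated molecules. Enthalpy comes to a 10.6 kcal/mol barrier at ωB97M-V/def2-TZVP//B3LYP-D3(BJ)/def2-SVP in the gas phase, in enthalpy, above the separated molecules. Free energy comes to a 23.3 kcal/mol barrier at ωB97M-V/def2-TZVP//B3LYP-D3(BJ)/def2-SVP in the gas phase, in free energy (harmonic, 1 atm), above the separated molecules. A treatment of the low modes gives a 23.8 kcal/mol barrier at ωB97M-V/def2-TZVP//B3LYP-D3(BJ)/def2-SVP in the gas phase, in free energy (low modes after Grimme, 1 atm), above the separated molecules. A standard state names the pressure or concentration at which every species is taken when its free energy is counted, and for a dissolved species that is a fixed molar concentration. On the molar state, the harmonic figure is a 21.4 kcal/mol barrier at ωB97M-V/def2-TZVP//B3LYP-D3(BJ)/def2-SVP in the gas phase, in free energy (harmonic, 1 M), above the separated molecules. The low-mode figure there is a 21.9 kcal/mol barrier at ωB97M-V/def2-TZVP//B3LYP-D3(BJ)/def2-SVP in the gas phase, in free energy (low modes after Grimme, 1 M), above the separated molecules.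

What do other levels give on the same geometries? With the saddle point and the minima on both sides kept as optimised at B3LYP-D3(BJ)/def2-SVP, the barrier in electronic energy above the separated molecules in the gas phase comes to 5.3 kcal/mol at B3LYP-D3(BJ)/def2-SVP, 9.8 kcal/mol at B3LYP/6-31G(d), 6.5 kcal/mol at M06-2X/6-31G(d) and 10.0 kcal/mol at ωB97M-V/def2-TZVP. Taking the two smaller basis calculations in turn, from B3LYP-D3(BJ)/def2-SVP to B3LYP/6-31G(d)//B3LYP-D3(BJ)/def2-SVP the barrier, counted from the separated molecules, rises by 4.5 kcal/mol (this shift includes the effect of dropping the dispersion correction); both barriers are in electronic energy in the gas phase. For the second, from B3LYP-D3(BJ)/def2-SVP to M06-2X/6-31G(d)//B3LYP-D3(BJ)/def2-SVP the barrier, counted from the separated molecules, rises by 1.2 kcal/mol; both barriers are in electronic energy in the gas phase.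

And a continuum medium? For acetonitrile, going from the gas phase to a conductor-like polarizable continuum model of acetonitrile at B3LYP-D3(BJ)/def2-SVP, in electronic energy, raises the barrier, counted from the separated molecules, by 3.4 kcal/mol. The second model of that solvent follows: going from the gas phase to the SMD (solvation model based on density) continuum model of acetonitrile at B3LYP-D3(BJ)/def2-SVP, in electronic energy, raises the barrier, counted from the separated molecules, by 2.3 kcal/mol. For toluene, going from the gas phase to a conductor-like polarizable continuum model of toluene at B3LYP-D3(BJ)/def2-SVP, in electronic energy, raises the barrier, counted from the separated molecules, by 1.8 kcal/mol. The second model of toluene completes the series: going from the gas phase to the SMD (solvation model based on density) continuum model of toluene at B3LYP-D3(BJ)/def2-SVP, in electronic energy, raises the barrier, counted from the separated molecules, by 1.1 kcal/mol.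

Where does the step lead? The step has a reaction energy of -52.9 kcal/mol at ωB97M-V/def2-TZVP//B3LYP-D3(BJ)/def2-SVP in the gas phase, in electronic energy, between the separate, relaxed molecules of the two sides. The blind forecast of -36.0 kcal/mol for the reaction energy in electronic energy between the separate, relaxed molecules of the two sides at ωB97M-V/def2-TZVP//B3LYP-D3(BJ)/def2-SVP in the gas phase was 16.9 kcal/mol too high. The path has a reaction energy of -47.4 kcal/mol at ωB97M-V/def2-TZVP//B3LYP-D3(BJ)/def2-SVP in the gas phase, in electronic energy, between the minima at the two ends of the path. The geometry's own method gives a reaction energy of -45.7 kcal/mol at B3LYP-D3(BJ)/def2-SVP in the gas phase, in electronic energy, between the minima at the two ends of the path.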